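Which molecules stand on each side of this step, and which bonds change between them?

Read the groups off the drawing, `CS[C:4](=[S:9])[O:2][C@@H:3]1CC[CH2:1]1>>CS[C:4]([SH:9])=[O:2].C1C[CH:1]=[CH:3]1`: C4 bears a methylthio group and a double bond to S9, and its single bond to O2 leads to C3 of a four-membered carbon ring; C1, the ring neighbour of C3, bears H1. The step drawn here, read from left to right, is a Chugaev elimination. The left side is that single molecule, a cyclobutane with one substituent, on C3. The right side holds two molecules. One is cyclobutene; the other is a carbonyl compound in which C4 carries the methylthio group and a sulfanyl group, S9 with the former H1 on it. H1-S9 is the new bond, and H1 passes to S9 from C1, breaking H1-C1. C3-O2 breaks as well. C1-C3 rises to a double bond in cyclobutene. O2-C4 rises to a double bond, and C4-S9 drops to a single bond.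

The comparison is of electronic energies in the gas phase; a reaction energy is the difference between the separate, relaxed molecules of the two sides; one set of geometries, optimised at B3LYP-D3(BJ)/def2-SVP, serves both levels. At B3LYP/def2-SVP this step's reaction energy is 15.9 kcal/mol; at B3LYP-D3(BJ)/def2-SVP it is 21.1 kcal/mol: a shift of +5.2 kcal/mol. Over 148 counted steps of this class, the same change of level shifts the reaction energy by +7.6 kcal/mol in the median, by +5.4 kcal/mol to +10.0 kcal/mol in eight of ten; this step, one of those counted, lies under that span. For a further step in this class, add 7.6 kcal/mol to the value at B3LYP/def2-SVP, and the result estimates that step's reaction energy at B3LYP-D3(BJ)/def2-SVP, with a margin of 2.4 kcal/mol, that span's farthest reach from its median; such a margin covers the move from one level to the other and says nothing of the error left at the second. For this step the rule yields 15.9 kcal/mol plus 7.6 kcal/mol, that is 23.5 kcal/mol, against 21.1 kcal/mol at B3LYP-D3(BJ)/def2-SVP, a gap of 2.4 kcal/mol, inside the margin; since the margin is the span's longer side, a step beyond the end nearer the median can still lie inside it.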